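Let us begin with the step as it is drawn: `COc1cccc([C:7]2=[CH:3][C:1](=O)[C@H:6]2OC)c1>>COc1cccc(/[C:7]([CH:3]=[C:1]=O)=[CH:6]/OC)c1`. Look at what sits on the reacting atoms. C6 carries a methoxy group and one hydrogen, and it is bonded to the carbonyl carbon C1 and to C7. C7 carries a benzene ring, which has a methoxy group of its own in the meta position. C3 carries a single hydrogen and stands between C1 and C7. What do these atoms make? A four-membered ring of C1, C3, C7 and C6, with a double bond at C3-C7 and the carbonyl at C1.

Now compare the right-hand side. C1-C6 breaks, and the ring is gone. C1-C3 rises to a double bond, and C1 keeps its oxygen. C7-C6 rises to a double bond, and C3-C7 drops to a single bond.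

As drawn, from left to right, this step is an electrocyclic ring opening of a cyclobutenone to a vinylketene.

What is open here? How high does the saddle point lie, and how far does that number differ from level to level? What energy separates the two sides?

You need to know where the numbers come from. The saddle point and the minima on both sides were optimised at B3LYP-D3(BJ)/def2-SVP in gas phase, and every other level in this case is a single point on those geometries. For what comes, the level is B3LYP-D3(BJ)/def2-SVP in the gas phase and the energies are given in electronic energy, unless something else is named; a barrier is counted from the reactant at its lowest located minimum.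

So where do we start? The step has a barrier of 33.7 kcal/mol in electronic energy above the reactant at its lowest located minimum at B3LYP-D3(BJ)/def2-SVP in the gas phase. Now turn to the single points, one by one. The first brings a barrier of 34.9 kcal/mol in electronic energy above the reactant at its lowest located minimum at B3LYP/6-31G(d)//B3LYP-D3(BJ)/def2-SVP in the gas phase. The second brings a barrier of 32.4 kcal/mol in electronic energy above the reactant at its lowest located minimum at B3LYP-D3(BJ)/def2-TZVP//B3LYP-D3(BJ)/def2-SVP in the gas phase. For the third you find a barrier of 35.0 kcal/mol in electronic energy above the reactant at its lowest located minimum at PBE0-D3(BJ)/def2-TZVP//B3LYP-D3(BJ)/def2-SVP in the gas phase.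

What about the two ends of the step, the ring on the left and the open chain on the right? Going from left to right, you have a reaction energy in electronic energy between the separate, relaxed molecules of the two sides at B3LYP-D3(BJ)/def2-SVP in the gas phase that comes to -2.9 kcal/mol. Beside it stands a reaction energy in electronic energy between the separate, relaxed molecules of the two sides at B3LYP/6-31G(d)//B3LYP-D3(BJ)/def2-SVP in the gas phase that comes to -0.3 kcal/mol. The next entry is a reaction energy in electronic energy between the separate, relaxed molecules of the two sides at B3LYP-D3(BJ)/def2-TZVP//B3LYP-D3(BJ)/def2-SVP in the gas phase that comes to -4.6 kcal/mol. Finally, there is a reaction energy in electronic energy between the separate, relaxed molecules of the two sides at PBE0-D3(BJ)/def2-TZVP//B3LYP-D3(BJ)/def2-SVP in the gas phase that comes to -0.2 kcal/mol.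

Now go back to the barrier, and measure each single point against the geometry's own level, in the same order as before. What does the first one do? In electronic energy in the gas phase, the change from B3LYP-D3(BJ)/def2-SVP to B3LYP/6-31G(d)//B3LYP-D3(BJ)/def2-SVP raises the barrier, counted from the reactant at its lowest located minimum, by 1.2 kcal/mol. And the second? In electronic energy in the gas phase, the change from B3LYP-D3(BJ)/def2-SVP to B3LYP-D3(BJ)/def2-TZVP//B3LYP-D3(BJ)/def2-SVP lowers the barrier, counted from the reactant at its lowest located minimum, by 1.3 kcal/mol. And the third? In electronic energy in the gas phase, the change from B3LYP-D3(BJ)/def2-SVP to PBE0-D3(BJ)/def2-TZVP//B3LYP-D3(BJ)/def2-SVP raises the barrier, counted from the reactant at its lowest located minimum, by 1.3 kcal/mol.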